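`O=C(O)[C@H](Cc1ccc(Br)cc1)C[C:2](=O)[C:3]1([SH:4])[CH2:5][CH2:9][N:8]([C:1](c2ccccc2)=[O:10])[CH2:6][CH2:7]1`

A benzoyl group on N8 and, on C3 at the far end of the ring, a thiol S4 beside a ketone carbon C2 are the immediate neighbours of the moving part. The chain beyond C2 carries an acid and a bromophenyl group, and the benzoyl group joins the ring through its carbonyl carbon C1, which holds O10. `O=C(O)[C@H](Cc1ccc(Br)cc1)C[C:2](=O)[C:3]1([SH:4])[CH2:5][CH2:9][N:8]([C:1](c2ccccc2)=[O:10])[CH2:6][CH2:7]1` The moving atoms run C5-C9-N8-C6-C7-C3 around the ring, and C3 is bonded back to C5. No bond forms or breaks: this is a piperidine ring passing out of its chair. In the chair, C2 on C3 is equatorial and S4 on C3 is axial. The path starts from this chair, which need not be the lower one. A neural network potential named OrbMol v2 provided the structures and energies.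

The forecaster began at N8, where the benzoyl group held the nitrogen nearly flat and eased the ring torsions at that end, which made leaving the chair look a little cheaper than in a plain cyclohexane. The crest was pictured with its flattened portion near N8, while the C5-C9 and C6-C7 segments still had to pass through eclipsing and the amide bond needed no rotation. At C3 the forecaster judged the axial thiol lightly crowded by axial ring hydrogens, soft contacts given the long bonds of sulfur, and somewhat relieved in the twist form. The equatorial ketone carbon C2 with its bulky chain was expected to gain gauche contacts there, which roughly cancelled that relief and left a small net easing. The thiol hydrogen was thought able to lean toward the oxygen on C2 in both forms, and the acid and bromophenyl chain was taken as a spectator. The forecast therefore placed the barrier slightly below the carbocyclic value and the twist-boat a moderate step above the chair.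

The ring starts as a chair and finishes as a boat-like form. Gas-phase electronic energy is meant, measured from the starting minimum. The route crosses a saddle point 8.7 kcal/mol above the start. The path was followed from one starting conformer. The forecast of 9.5 kcal/mol for the barrier turned out 0.8 kcal/mol too high. Counted from the start, the final form is 6.1 kcal/mol higher. The forecast of 4.5 kcal/mol for end minus start came out 1.6 kcal/mol too low. The boat-like form sits behind a barrier of 2.6 kcal/mol for the way back. The potential approximates ωB97M-V in def2-TZVPD. The ring carries the benzoyl group on N8 and the thiol and ketone carbon on C3 through the whole path. In the chair the ring's puckering amplitude is 0.55 Å, at the top of the barrier 0.60 Å, in the boat-like form 0.74 Å. The departure from flat about N8-C1 measures about 5° at the top of the barrier. The step ends short of the opposite chair, which was not computed.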